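Groups first, read straight off the drawing `[CH:8]#[N+:7][CH2-:5].CC(=O)N(C)[C:3](C)=[CH2:1]>>CC(=O)N(C)[C@:3]1(C)[CH:8]=[N:7][CH2:5][CH2:1]1`: C3 of the alkene carries a methyl group and an amide nitrogen, and that nitrogen in turn bears a methyl group and an acetyl group, while C1, the other alkene carbon, is a bare methylene end. The step drawn here, read from left to right, is a 1,3-dipolar cycloaddition of a nitrile ylide to an alkene. The ylide `[CH:8]#[N+:7][CH2-:5]` is a three-atom chain with a carbon-nitrogen triple bond at one end: C8 is the terminal carbon with its one hydrogen, N7 is the middle atom with the formal positive charge, and C5 is a methylene carbon with the formal negative charge. The product `CC(=O)N(C)[C@:3]1(C)[CH:8]=[N:7][CH2:5][CH2:1]1` is one neutral molecule with a five-membered ring made up of C3, C8, N7, C5 and C1. Two bonds form. C8-C3 is a new bond from the ylide's terminal carbon to the substituted alkene carbon, and C5-C1 closes the ring. C3-C1 drops to a single bond. The ylide's triple bond appears in the ring as a carbon-nitrogen double bond. C3 ends up with four different neighbours, namely the methyl group, the amide nitrogen, C8 and C1, and the product is drawn with a defined configuration there. Each reaction energy is taken between the separate, relaxed molecules of the two sides; electronic energies in the gas phase are used throughout; the two levels differ in how the energy is computed, not in the structures: the geometries are those of B3LYP-D3(BJ)/def2-SVP. This step's reaction energy reads -57.2 kcal/mol at B3LYP/def2-SVP and -64.3 kcal/mol at B3LYP-D3(BJ)/def2-SVP; that is a shift of -7.1 kcal/mol. Within the class, over 262 counted steps, the same change of level shifts the reaction energy by -7.4 kcal/mol in the median, by -9.0 kcal/mol to -6.1 kcal/mol in eight of ten; this step, one of those counted, lies inside that span. For a further step in this class, the class's rule gives that step's reaction energy at B3LYP-D3(BJ)/def2-SVP as the one at B3LYP/def2-SVP less 7.4 kcal/mol, usually to within 1.6 kcal/mol, that span's farthest reach from its median; the margin is on the shift between the two levels alone, not on how accurate either level is. Worked on this step, -57.2 kcal/mol less 7.4 kcal/mol makes -64.6 kcal/mol; the calculation at B3LYP-D3(BJ)/def2-SVP has -64.3 kcal/mol; the two values lie 0.3 kcal/mol apart, inside the margin.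

How often such an estimate holds was counted on some computed cases of the class; for further cases it may hold less often.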